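How high is the barrier of the step `CC[N:9]1[CH2:7][CH2:8][C:2]1=O>>CC[N:9]=[C:2]=O.[CH2:7]=[CH2:8]`, and which bonds have to be made and broken in it?

Start with the bonds: C8-C2 and C7-N9 are the two that have to break, while C8-C7 and N9-C2 each have to become double bonds. The step drawn here, read from left to right, is a [2+2] cycloreversion of a beta-lactam to an alkene and an isocyanate. The reactant `CC[N:9]1[CH2:7][CH2:8][C:2]1=O` is a four-membered ring of N9, C2, C8 and C7, with C7 joined to N9 and C8 joined to C2. N9 carries an ethyl group, C2 carries a doubly bonded oxygen, and C7 and C8 are methylene groups. In `CC[N:9]=[C:2]=O`, N9-C2 rises to a double bond, and C2 now bears two double bonds, one to N9 and one to oxygen. In `[CH2:7]=[CH2:8]`, C8-C7 rises to a double bond between two methylene ends.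

In the steps of this class one molecule passes through the saddle point; either barrier is a height above the reactant at its lowest located minimum; energies, harmonic frequencies and geometries are from B3LYP-D3(BJ)/def2-SVP, gas phase. No vibration is ever at rest; what all of them keep at absolute zero is the zero-point energy, and its change enters the barrier. This step shows 58.6 kcal/mol as electronic barrier and 55.2 kcal/mol with zero-point energy, hence a correction of -3.4 kcal/mol. Four in five corrections among 46 counted steps of this class fall between -3.5 kcal/mol and -2.5 kcal/mol; the median is -3.3 kcal/mol; the step told here lies inside that range. A margin of 0.8 kcal/mol around the electronic barrier less 3.3 kcal/mol took in at least four in five of these steps: keep it for a further step. What the median correction gives here, 55.3 kcal/mol, misses the computed 55.2 kcal/mol by 0.1 kcal/mol: inside the margin.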